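Notes to self, starting at the reactant end of the path, where every bond is still as drawn in the reactant. The whole step with its labels: `COC(OC)[C:3](=[CH2:5])[CH-:2][N+:9]#[C:7]C>>COC(OC)[C:3]1=[CH:2][N:9]=[C:7](C)[CH2:5]1`. The reactant, `[CH2:5]=[C:3]([CH-:2][N+:9]#[C:7]C)C(OC)OC`, is an open chain with formal charges on two neighbouring atoms: minus on C2, plus on N9. The product, `COC(OC)C1=CN=C(C)C1`, is a neutral five-membered ring of four carbons and one nitrogen.

As drawn, from left to right, this step is a 1,5-electrocyclisation of a C-vinyl nitrile ylide.

Walk along the reactant chain, starting from the methyl group on C7. C7 is joined to N9 by a triple bond, N9 to C2 by a single bond, C2 to C3 by a single bond, and C3 to C5 by a double bond. C7, N9, C2, C3 and C5 make up the reacting stretch, with C7 at one end and C5 at the other.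

Now the bonds. One bond forms: C7-C5, which joins the two ends of that stretch and closes the ring. No bond breaks outright. C3-C5 drops to a single bond. C2-C3 rises to a double bond. C7-N9 is drawn triple in the reactant and double in the product. C2-N9 is a single bond in both drawings. The formal charges on C2 and N9 are gone from the product drawing.

Now what sits on these atoms. C3 bears the dimethyl acetal group, a carbon holding one hydrogen and two methoxy groups; in the product that group stands on the ring carbon C3, which is double-bonded to C2. C7 bears the methyl group, and in the product it stands on the ring carbon C7, which is double-bonded to N9. C5 is a methylene end with two hydrogens and no other group; in the product it is the ring's methylene, bonded to both C7 and C3. C2 carries one hydrogen on both sides of the step. N9 bears nothing beyond its two chain neighbours, C2 and C7, and it is the ring nitrogen of the product.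

How far a bond has come means the share that it has made of its change in Wiberg bond order between the path's two ends; energies are electronic, at B3LYP-D3(BJ)/def2-SVP, in the gas phase, counted from the minimum at the reactant end of the path. 13.1 kcal/mol is the barrier, -41.1 kcal/mol the reaction energy. The saddle point in numbers: C7-C5 2.42 Å (bond order 0.32). There the forming bond has come 26% of its way; in its class, 66 steps computed alike, the median is 25% and eight of ten lie between 24% and 25%: this step lies at the upper edge of that span, within a point of its end. Up to a reaction energy of -42.9 kcal/mol, their median, these steps make up the more downhill half, with saddle points at a median of 24%; the other half at 25%: within a point of each other: in this class the two halves do not part; this step is of the less downhill half. Three classes, computed alike and ordered by their median reaction energies, each with that median and, behind it, the median of how far the bonds have come at its saddle points: this step's own class, 66 steps: -42.9 kcal/mol, 25%; 75 steps of the kind a transfer of two hydrogens from formic acid to an imine, drawn as one step: -19.4 kcal/mol, 50%; 495 steps of the kind a cheletropic loss of sulfur dioxide from a 3-sulfolene to a diene: +1.0 kcal/mol, 54%. On a next step of this step's class allow for one point to either side of the class's median: eight of ten or more of its steps lie within that. With the geometries unchanged, a better level, ωB97M-V/def2-TZVP, gives this step a reaction energy of -50.1 kcal/mol. At ωB97M-V/def2-TZVP the median reaction energy for this step's class would be about -51 kcal/mol in place of -42.9 kcal/mol. At ωB97M-V/def2-TZVP the median reaction energy for the cheletropic loss of sulfur dioxide from a 3-sulfolene to a diene would be about +14 kcal/mol in place of +1.0 kcal/mol.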